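The bonds to be made and broken can be read from `C[N:7]([OH:3])[CH:9]([OH:4])[N:6](C)C>>C[N:7]([N:6](C)C)[CH:9]=[O:4].[OH2:3]`: N7-N6 and O3-H4 form, while C9-N6, O4-H4 and N7-O3 break. In the reactant, C9 carries a hydrogen, the hydroxyl oxygen O4, the dimethylamino nitrogen N6 and the nitrogen N7. N7 in turn carries a methyl group and the hydroxyl oxygen O3. Two groups therefore change their partners. The dimethylamino nitrogen N6 moves from C9 to N7, and O3 leaves N7 and takes up H4 from O4 to give water. C9-O4 rises to a double bond, and C9 remains bonded to N7 in the product `CN(C)N(C)C=O`.

The calculation treats all of these changes as a single reaction step with a single saddle point. That saddle point and the minima on both sides were optimised at B3LYP-D3(BJ)/def2-SVP in the gas phase, the geometry's own level. Three further levels are single points on those geometries: B3LYP/def2-SVP, M06-2X/def2-TZVP and ωB97M-V/def2-TZVP. Two questions are open for this saddle point. How high is the barrier to this reorganisation of five bonds? And how far does that number differ from one level to another while the structures stay fixed?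

Energies are given in electronic energy at B3LYP-D3(BJ)/def2-SVP in the gas phase, unless something else is named, and a barrier is counted from the minimum at the reactant end of the path. The shifts come before the barriers, and the dispersion term of the geometry's own level is the natural place to start. At B3LYP-D3(BJ)/def2-SVP, in electronic energy, the D3(BJ) dispersion term moves the barrier, counted from the minimum at the reactant end of the path, by 0.7 kcal/mol, which counts as about the same. The two remaining levels carry other names for both method and basis set. Take the one with the Minnesota name next. In electronic energy in the gas phase, the change from B3LYP-D3(BJ)/def2-SVP to M06-2X/def2-TZVP//B3LYP-D3(BJ)/def2-SVP raises the barrier, counted from the minimum at the reactant end of the path, by 10.4 kcal/mol. The range-separated name comes after it. In electronic energy in the gas phase, the change from B3LYP-D3(BJ)/def2-SVP to ωB97M-V/def2-TZVP//B3LYP-D3(BJ)/def2-SVP raises the barrier, counted from the minimum at the reactant end of the path, by 7.3 kcal/mol.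

With the shifts stated, the barriers themselves can stand in the same order of levels, opened by the geometry's own. For the saddle point of this water-forming step, the barrier in electronic energy above the minimum at the reactant end of the path in the gas phase, always with the saddle point and the minima on both sides as optimised at B3LYP-D3(BJ)/def2-SVP, comes to 46.5 kcal/mol at B3LYP-D3(BJ)/def2-SVP, 47.2 kcal/mol at B3LYP/def2-SVP, 56.9 kcal/mol at M06-2X/def2-TZVP and 53.8 kcal/mol at ωB97M-V/def2-TZVP.

One question remains, and it concerns the two ends of the path. What energy separates the minimum on the reactant side from the minimum on the product side, where N6 is bonded to N7 and O3 belongs to water? The step comes out with a -32.3 kcal/mol reaction energy in electronic energy between the minima at the two ends of the path at B3LYP-D3(BJ)/def2-SVP in the gas phase. The same structures carry a -33.6 kcal/mol reaction energy in electronic energy between the minima at the two ends of the path at B3LYP/def2-SVP//B3LYP-D3(BJ)/def2-SVP in the gas phase. The next single point brings a -26.9 kcal/mol reaction energy in electronic energy between the minima at the two ends of the path at M06-2X/def2-TZVP//B3LYP-D3(BJ)/def2-SVP in the gas phase. The remaining single point closes the set with a -28.0 kcal/mol reaction energy in electronic energy between the minima at the two ends of the path at ωB97M-V/def2-TZVP//B3LYP-D3(BJ)/def2-SVP in the gas phase.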